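The substrate `[CH2:4]=[CH:11][CH2:5][O:1][c:2]1cc[cH:8][c:6](CC)[cH:7]1` is an allyl aryl ether with two substituents on its benzene ring. The allyloxy group stands on C2 through O1, and the ethyl group stands on C6. These two carbons are meta to each other, and C7, a ring carbon that carries a hydrogen, lies between them. C8 is the ring neighbour of C6 on its other side. Along the allyl chain, C5 is the methylene bonded to O1, C11 is the inner alkene carbon, and C4 is the terminal alkene carbon.

The reaction as drawn is `CC[c:6]1[cH:8]cc[c:2]([O:1][CH2:5][CH:11]=[CH2:4])[cH:7]1>>CC[C:6]1=[CH:8]C=C[C:2](=[O:1])[C@@H:7]1[CH2:4][CH:11]=[CH2:5]`.

Reading the two sides against each other, the allyl group has left the oxygen and now stands on the ring at C7. It is attached by the opposite end of its chain: C4 is bonded to the ring in the product, and C5 has become the terminal alkene carbon. One carbon-carbon bond forms and one carbon-oxygen bond breaks: C7-C4 forms and O1-C5 breaks. Within the chain, C5-C11 rises to a double bond and C11-C4 drops to a single bond. On the ring, C2-O1 rises to a double bond, giving a ketone at C2, while C7-C2 and C6-C7 drop to single bonds and C8-C6 rises to a double bond. C7 keeps its hydrogen, gains the allyl group as a new substituent and stands between the carbonyl carbon C2 and the ethyl-bearing C6. The product `[CH2:5]=[CH:11][CH2:4][C@H:7]1[C:2](=[O:1])C=C[CH:8]=[C:6]1CC` is thus a cyclohexadienone. These changes belong to the same step, and at its transition state O1, C5, C11, C4, C7 and C2 form a six-membered ring in a boat shape, with C6-C7 and C8-C6 outside it.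

Each number in a solvent rests on single points at the gas-phase geometries, in electronic energy at B3LYP-D3(BJ)/def2-SVP, and is set against the gas phase; the barrier is counted from the minimum at the reactant end of the path; up to 0.5 kcal/mol counts as about the same. The step from the ether to the cyclohexadienone has a barrier of 36.9 kcal/mol in the gas phase in the calculation. In the conductor-like model acetonitrile lowers the barrier by 2.2 kcal/mol and toluene lowers it by 1.1 kcal/mol. In SMD acetonitrile lowers the barrier by 1.5 kcal/mol and toluene lowers it by 0.7 kcal/mol. For acetonitrile SMD leaves the barrier 0.7 kcal/mol above the conductor-like model's, the larger of the two gaps between the models. Charges are IAO charges. The labelled atoms are the ether oxygen O1, the ring carbons C2, C7, C6 and C8, and the allyl carbons C5, C11 and C4; at them C7-C4 forms, O1-C5 breaks, C2-O1, C5-C11 and C8-C6 rise to double bonds, and C7-C2, C6-C7 and C11-C4 drop to single bonds. The labelled atoms bear 0.21 e more charge, whatever its sign, at the transition state than at the reactant end of the path. In every 100 steps computed alike whose labelled atoms bear over 0.10 e more charge, signs aside, at the transition state, acetonitrile in the conductor-like model lowers the barrier in 64, raises it in 16 and leaves it about the same in 20: this step belongs to the 64 with the lower barrier; in SMD acetonitrile lowers this step's barrier.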